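`[OH+]=C([C:9](F)=[CH2:5])/[CH:8]=[CH:6]/C(F)(F)F`

A fluorine sits on C9, next to the methylene end C5, and a trifluoromethyl group sits on C6, at the other end of the chain: `[OH+]=C([C:9](F)=[CH2:5])/[CH:8]=[CH:6]/C(F)(F)F>>OC1=[CH:8][C@@H:6](C(F)(F)F)[CH2:5][C+:9]1F`. As drawn, from left to right, this step is a Nazarov cyclisation. The reactant is a cation. Its middle carbon carries an oxygen with a proton on it, drawn with a carbon-oxygen double bond and with the formal positive charge on that oxygen. This middle carbon bears no label, and two alkene arms branch from it. On one side stands C9, which bears the fluorine and is double-bonded to C5, a methylene end with two hydrogens. On the other side stands C8, with one hydrogen, double-bonded to C6, which bears one hydrogen and the trifluoromethyl group. The double bond between C8 and C6 is drawn trans: the middle carbon and the trifluoromethyl group stand on opposite sides of it. Counting from C5 through C9, the middle carbon and C8 to C6 gives five carbons in a row, and the reactant has no ring. The end carbons of the two arms are C5 and C6. One bond forms: C5-C6 joins those two ends. C5-C9 drops to a single bond, and C8-C6 drops to a single bond. New in the product is a ring of five carbons. C6 is now a drawn stereocentre in that ring, the formal positive charge stands on C9 beside its fluorine, and the oxygen is a hydroxyl group on the middle carbon, which is double-bonded to C8. Geometries from B3LYP-D3(BJ)/def2-SVP; on them electronic energies in the gas phase, barriers from the reactant at its lowest located minimum. -1.8 kcal/mol: by so much this step's barrier moves from B3LYP/def2-SVP, 23.8 kcal/mol, to B3LYP-D3(BJ)/def2-SVP, 22.0 kcal/mol. Among the 130 steps of its class computed alike the median move is -1.5 kcal/mol; between -2.3 kcal/mol and -0.6 kcal/mol lie eight of ten: this step lies inside that span. What to allow for on a next step of this class computed alike: 0.9 kcal/mol around the barrier at B3LYP/def2-SVP with the class's median added, as in eight of ten or more of these steps. This step's own sum, 22.3 kcal/mol, misses its barrier at B3LYP-D3(BJ)/def2-SVP by 0.3 kcal/mol: within the allowance; without the median added the miss is 1.8 kcal/mol; this step is itself among the 130 steps counted.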